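Bonds to make and break in `Cl/[CH:1]=[CH:9]/[CH+]/[CH:2]=[CH:5]/[c:6]1ccccc1>>Cl[C@@H:1]1[CH+:9]C=[CH:2][C@H:5]1[c:6]1ccccc1`: C1-C5 has to form, and the drawing shows no bond breaking. C1 carries the chlorine and C5 the phenyl group, so the two substituted ends of the chain get joined. The drawn double bonds C1-C9 and C2-C5 each drop to a single bond, and the bond between C2 and the unlabelled carbon next to it rises to a double bond. The formal positive charge stands on the unlabelled carbon between C9 and C2 on the left and on C9 on the right. The product has a five-membered ring.

The step drawn here, read from left to right, is a 4 pi electrocyclic ring closure of a pentadienyl cation.

What I want to pin down: how high is the saddle point on the way to C1-C5, and what does "the barrier" even mean for it? One saddle point can carry several honest numbers. Which kinds of energy move it, in which direction, and by how much? And where does the path end?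

Convention first: unless something else is named, an energy here is an electronic energy at ωB97M-V/def2-TZVP on geometries from B3LYP-D3(BJ)/def2-SVP in the gas phase, and a barrier is counted from the reactant at its lowest located minimum.

Bottom rung, the bare electronic number: the calculation gives a barrier in electronic energy above the reactant at its lowest located minimum at ωB97M-V/def2-TZVP//B3LYP-D3(BJ)/def2-SVP in the gas phase that comes to 17.6 kcal/mol. Zero-point energy is the next rung, and the saddle point comes out with a barrier in electronic energy with zero-point energy above the reactant at its lowest located minimum at ωB97M-V/def2-TZVP//B3LYP-D3(BJ)/def2-SVP in the gas phase that comes to 16.8 kcal/mol. Counted as a move from the bare number, going from electronic energy to electronic energy with zero-point energy at B3LYP-D3(BJ)/def2-SVP in the gas phase moves the barrier, counted from the reactant at its lowest located minimum, by 0.8 kcal/mol, which counts as about the same. Enthalpy comes next, and my note for it is a barrier in enthalpy above the reactant at its lowest located minimum at ωB97M-V/def2-TZVP//B3LYP-D3(BJ)/def2-SVP in the gas phase that comes to 16.1 kcal/mol. As a move from the same start, going from electronic energy to enthalpy at B3LYP-D3(BJ)/def2-SVP in the gas phase lowers the barrier, counted from the reactant at its lowest located minimum, by 1.5 kcal/mol. Free energy is the next stop, with a barrier in free energy (harmonic, 1 atm) above the reactant at its lowest located minimum at ωB97M-V/def2-TZVP//B3LYP-D3(BJ)/def2-SVP in the gas phase that comes to 18.0 kcal/mol. Seen as a shift, going from electronic energy to free energy (harmonic, 1 atm) at B3LYP-D3(BJ)/def2-SVP in the gas phase moves the barrier, counted from the reactant at its lowest located minimum, by 0.4 kcal/mol, which counts as about the same.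

Then the soft vibrations. The next treatment takes each vibration's entropy between that of a harmonic oscillator and that of a free rotor, the softer the vibration the closer to the rotor, while the vibrational terms apart from entropy stay harmonic. That treatment gives a barrier in free energy (low modes after Grimme, 1 atm) above the reactant at its lowest located minimum at ωB97M-V/def2-TZVP//B3LYP-D3(BJ)/def2-SVP in the gas phase that comes to 17.8 kcal/mol. Written as a shift, going from electronic energy to free energy (low modes after Grimme, 1 atm) at B3LYP-D3(BJ)/def2-SVP in the gas phase moves the barrier, counted from the reactant at its lowest located minimum, by 0.2 kcal/mol, which counts as about the same.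

What remains is the standard state. Switching it brings a barrier in free energy (harmonic, 1 M) above the reactant at its lowest located minimum at ωB97M-V/def2-TZVP//B3LYP-D3(BJ)/def2-SVP in the gas phase that comes to 18.0 kcal/mol. The Grimme version stands at a barrier in free energy (low modes after Grimme, 1 M) above the reactant at its lowest located minimum at ωB97M-V/def2-TZVP//B3LYP-D3(BJ)/def2-SVP in the gas phase that comes to 17.8 kcal/mol.

Last, the far end of the path. The path shows a reaction energy in electronic energy between the minima at the two ends of the path at B3LYP-D3(BJ)/def2-SVP in the gas phase that comes to 9.0 kcal/mol. The step ends on a reaction energy in electronic energy between the minima at the two ends of the path at ωB97M-V/def2-TZVP//B3LYP-D3(BJ)/def2-SVP in the gas phase that comes to 1.0 kcal/mol.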